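What has to happen to the bonds in `C[C@H:5]1[CH:3]=[C:6](F)[CH2:4][O:7][C:1]1=O>>C/[CH:5]=[CH:3]/[C:6](F)=[CH2:4].O=[C:1]=[O:7]`?

As drawn, from left to right, this step is a retro-hetero-Diels-Alder loss of carbon dioxide from a 3,6-dihydro-2-pyranone to a diene.

Start with the bonds that are lost: C5-C1 breaks and C4-O7 breaks. These are the two bonds that break, and both lie in the ring. No bond forms between atoms that were apart in the reactant. The other changes fall on bonds that are already there: C5-C3 rises to a double bond, C6-C4 rises to a double bond, O7-C1 rises to a double bond, and C3-C6 drops to a single bond.

Now look at what sits on these atoms. The reactant `C[C@H:5]1[CH:3]=[C:6](F)[CH2:4][O:7][C:1]1=O` is a six-membered ring of five carbons and one oxygen. C1 is the carbonyl carbon of the ring's ester group: it bears the carbonyl oxygen, with single bonds to O7 and to C5. C5 is a stereocentre and bears a methyl group and one hydrogen. C3 bears one hydrogen and is double-bonded to C6. C6 bears the fluorine. C4 is a methylene group, linking C6 to the ring oxygen O7.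

The products are an open chain and a small molecule. In the diene `[CH2:4]=[C:6](F)/[CH:3]=[CH:5]/C`, C4 is now a methylene end, the fluorine stands on an inner carbon of the diene, and the methyl group stands on the other end, at a double bond drawn trans. C5 is a stereocentre no longer. The second product, `O=[C:1]=[O:7]`, holds C1 with its two double bonds to oxygen, one of them to O7.

Both barriers count from the reactant at its lowest located minimum, at B3LYP-D3(BJ)/def2-SVP in the gas phase, with geometries and harmonic frequencies of that level; in this class one molecule passes through the saddle point. The energy that vibrations keep at absolute zero, the zero-point energy, differs between starting point and saddle point: that difference is added. The barrier goes from 40.9 kcal/mol in electronic energy to 38.1 kcal/mol with zero-point energy: by -2.8 kcal/mol. Four in five of 491 counted reactions of the class show a correction from -2.8 kcal/mol to -2.1 kcal/mol, median -2.5 kcal/mol. A margin of 0.4 kcal/mol around the electronic barrier less 2.5 kcal/mol took in at least four in five of these reactions: keep it for a further reaction. Here: 40.9 kcal/mol less 2.5 kcal/mol leaves 38.4 kcal/mol, against 38.1 kcal/mol computed: 0.3 kcal/mol apart, inside the margin.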